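We start at the board with what is drawn: `C[C:7](=[O:8])[SiH2:4]c1ccc([N+](=O)[O-])cc1>>C[C:7][O:8][SiH2:4]c1ccc([N+](=O)[O-])cc1`. C7 carries a methyl group, a double bond to O8 and a single bond to Si4. Si4 carries two hydrogens and a benzene ring with a nitro group para to silicon. The step drawn here, read from left to right, is a 1,2-shift of silicon from carbon to oxygen in an acylsilane. Si4-O8 forms, Si4-C7 breaks, and C7-O8 drops to a single bond. On the right, C7 has two bonds, one to its methyl group and one to O8.

What should we expect from the structures alone? The forecaster reasoned that the silicon-oxygen bond would be stronger than the silicon-carbon bond and would favour the shift. It thought the cost of giving up the carbonyl group at C7 would outweigh that gain. The forecaster argued that lone-pair donation from O8 would ease the divalent carbon. It concluded that the step would be clearly uphill. The forecaster expected silicon to expand its coordination readily as it slides from C7 to O8. It reasoned that the change of hybridization at C7 would still have to be paid for. The forecaster assumed that the nitro-bearing ring would make silicon more electrophilic and trim the cost a bit. It concluded that the barrier would lie well above the product.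

How high is the saddle point? What follows is electronic energy at ωB97M-V/def2-TZVP on geometries from B3LYP-D3(BJ)/def2-SVP in the gas phase wherever nothing else is named, with each barrier counted from the reactant at its lowest located minimum. The saddle point stands at a 26.9 kcal/mol barrier in electronic energy above the reactant at its lowest located minimum at ωB97M-V/def2-TZVP//B3LYP-D3(BJ)/def2-SVP in the gas phase. On this height, the blind forecast of 37.0 kcal/mol for the barrier in electronic energy above the reactant at its lowest located minimum at ωB97M-V/def2-TZVP//B3LYP-D3(BJ)/def2-SVP in the gas phase was 10.1 kcal/mol too high.

From where do we count? The minimum at the reactant end of the path makes a starting point of its own, and there we read a 26.9 kcal/mol barrier in electronic energy above the minimum at the reactant end of the path at ωB97M-V/def2-TZVP//B3LYP-D3(BJ)/def2-SVP in the gas phase.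

Now we keep the structures and vary the method. Keeping the structures of the saddle point and of the minima on both sides as B3LYP-D3(BJ)/def2-SVP gave them, the barrier in electronic energy above the reactant at its lowest located minimum in the gas phase is 34.8 kcal/mol at B3LYP-D3(BJ)/def2-SVP, 30.2 kcal/mol at PBE0-D3(BJ)/def2-TZVP, 34.4 kcal/mol at ωB97X-D/6-311+G(d,p), 34.6 kcal/mol at ωB97X-D/def2-SVP and 26.9 kcal/mol at ωB97M-V/def2-TZVP. We take the shifts one at a time. In electronic energy in the gas phase, the change from B3LYP-D3(BJ)/def2-SVP to PBE0-D3(BJ)/def2-TZVP//B3LYP-D3(BJ)/def2-SVP lowers the barrier, counted from the reactant at its lowest located minimum, by 4.6 kcal/mol. Next, in electronic energy in the gas phase, the change from B3LYP-D3(BJ)/def2-SVP to ωB97X-D/6-311+G(d,p)//B3LYP-D3(BJ)/def2-SVP moves the barrier, counted from the reactant at its lowest located minimum, by 0.4 kcal/mol, which counts as about the same. Then, in electronic energy in the gas phase, the change from B3LYP-D3(BJ)/def2-SVP to ωB97X-D/def2-SVP//B3LYP-D3(BJ)/def2-SVP moves the barrier, counted from the reactant at its lowest located minimum, by 0.2 kcal/mol, which counts as about the same.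

The continuum solvents come last on the board. We begin with toluene: going from the gas phase to a conductor-like polarizable continuum model of toluene at B3LYP-D3(BJ)/def2-SVP, in electronic energy, moves the barrier, counted from the reactant at its lowest located minimum, by 0.6 kcal/mol, which counts as about the same. Its second model comes next: going from the gas phase to the SMD (solvation model based on density) continuum model of toluene at B3LYP-D3(BJ)/def2-SVP, in electronic energy, moves the barrier, counted from the reactant at its lowest located minimum, by 0.7 kcal/mol, which counts as about the same. We move on to acetonitrile: going from the gas phase to a conductor-like polarizable continuum model of acetonitrile at B3LYP-D3(BJ)/def2-SVP, in electronic energy, raises the barrier, counted from the reactant at its lowest located minimum, by 1.2 kcal/mol. Its second model completes the set: going from the gas phase to the SMD (solvation model based on density) continuum model of acetonitrile at B3LYP-D3(BJ)/def2-SVP, in electronic energy, raises the barrier, counted from the reactant at its lowest located minimum, by 1.1 kcal/mol.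

Where does the step lead? We write down a 26.2 kcal/mol reaction energy in electronic energy between the minima at the two ends of the path at ωB97M-V/def2-TZVP//B3LYP-D3(BJ)/def2-SVP in the gas phase. We also have a 26.2 kcal/mol reaction energy in electronic energy between the separate, relaxed molecules of the two sides at ωB97M-V/def2-TZVP//B3LYP-D3(BJ)/def2-SVP in the gas phase. The board also carries a 33.1 kcal/mol reaction energy in electronic energy between the minima at the two ends of the path at B3LYP-D3(BJ)/def2-SVP in the gas phase. The blind forecast of 23.0 kcal/mol for the reaction energy in electronic energy between the separate, relaxed molecules of the two sides at ωB97M-V/def2-TZVP//B3LYP-D3(BJ)/def2-SVP in the gas phase was 3.2 kcal/mol too low. At this level, the saddle point lies closer in energy to the product than the forecaster expected.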